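The forecaster could see the two structures, the bonds that change, the level, the medium and the question, and it could see no number of the calculation. The drawing was `[CH:8]#[N+:3][NH-:2].C[C:6]#[C:7]c1ccc(Br)cc1>>C[c:6]1[nH:2][n:3][cH:8][c:7]1-c1ccc(Br)cc1`. The step drawn here, read from left to right, is a 1,3-dipolar cycloaddition of a nitrile imine to an alkyne. Partner A is `[CH:8]#[N+:3][NH-:2]`, which bears N2, N3 and C8, and partner B is `C[C:6]#[C:7]c1ccc(Br)cc1`, which bears C6 and C7. In partner A, C8 is triple-bonded to N3, which carries the formal positive charge, and N2 carries a hydrogen and the formal negative charge. In partner B, C6 and C7 are joined by a triple bond, C6 bears a methyl group, and C7 bears the bromophenyl ring. Two bonds form, C8-C7 and N2-C6, and they close a five-membered ring made of C6, N2, N3, C8 and C7.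

The forecaster reasoned that the aryl ring would lower the barrier through conjugation with the forming bonds. It reasoned that the bromophenyl ring would help accept electron density from partner A. The forecaster expected substitution at both alkyne carbons to raise the barrier again. The forecaster concluded that the barrier would stay below that of an unactivated alkyne. The forecaster reasoned that the carbon end of partner A would be the more nucleophilic terminus. It expected C8-C7 to be the shorter and more advanced contact at the saddle point, and N2-C6 was expected to be the longer one. The forecaster reasoned that both distances would stay well above their values in the ring, and that the alkyne would be only partly bent. It concluded that the transition state would be early.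

The height of the barrier is the next question for the calculation. The setting, unless another is named: electronic energy, ωB97M-V/def2-TZVP//B3LYP-D3(BJ)/def2-SVP, the gas phase, with a barrier measured from the complex of the two partners. Two continuum treatments of the medium come first. At B3LYP-D3(BJ)/def2-SVP, in electronic energy, the SMD (solvation model based on density) continuum model of acetonitrile in place of the gas phase moves the barrier, counted from the complex of the two partners, by 0.2 kcal/mol: the two values count as about the same. At B3LYP-D3(BJ)/def2-SVP, in electronic energy, the SMD (solvation model based on density) continuum model of toluene in place of the gas phase moves the barrier, counted from the complex of the two partners, by 0.1 kcal/mol: the two values count as about the same. Across the functionals, keeping the structures of the saddle point and of the minima on both sides as B3LYP-D3(BJ)/def2-SVP gave them, the barrier in electronic energy above the complex of the two partners in the gas phase is 14.6 kcal/mol at B3LYP-D3(BJ)/def2-SVP, 14.7 kcal/mol at B3LYP/6-31G(d), 14.5 kcal/mol at M06-2X/6-31G(d), 16.7 kcal/mol at ωB97X-D/def2-SVP and 15.3 kcal/mol at ωB97M-V/def2-TZVP. The blind forecast of 18.0 kcal/mol for the barrier in electronic energy above the complex of the two partners at ωB97M-V/def2-TZVP//B3LYP-D3(BJ)/def2-SVP in the gas phase lies 2.7 kcal/mol over the calculated value. The same path carries a -104.6 kcal/mol reaction energy between the minima at the two ends of the path, in electronic energy at ωB97M-V/def2-TZVP//B3LYP-D3(BJ)/def2-SVP in the gas phase.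

The geometry of the saddle point comes next. The optimised structure has a C8-C7 distance of 2.31 Å at the transition state. The forecast of 2.20 Å for C8-C7 is 0.11 Å shorter than the calculated value and counts as a hit. The second new contact appears with an N2-C6 distance of 2.42 Å. The forecast of 2.50 Å for N2-C6 is 0.08 Å longer than the calculated value and counts as a hit. The path ends with a C8-C7 distance of 1.43 Å at the product end of the path and an N2-C6 distance of 1.36 Å.

How far have the bonds come at the saddle point? The bond orders are of Wiberg's kind, in the IAO basis and the charges are IAO charges, at B3LYP-D3(BJ)/def2-SVP. The bond order of C8-C7 at the transition state, 0.23, and that of N2-C6, 0.19, are about the same. The bonds already present in the partners carry N3-N2 with a bond order of 1.49 at the transition state, C8-N3 with a bond order of 2.13 and C7-C6 with a bond order of 2.50. C8-C7 has made 18% of its change in bond order, and N2-C6 has made 15% of its change in bond order. On average the two forming bonds stand at 16% of their change in bond order. At the transition state, C8-C7 and N2-C6 are about equally far along, with a synchronicity of 0.93 at the transition state. Along the path the bonds change in one stage. The blind forecast that the transition state would be early holds: the transition state is early.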